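Which groups sit on and next to the reacting atoms? In the reactant, `C=[C:8]1[O:4][C:2](=O)[C@@:3]1(C)c1ccncc1`, C3 carries a methyl group and a pyridine ring joined through the carbon opposite its nitrogen, C2 carries a carbonyl oxygen, and C8 carries a methylene end through an exocyclic double bond. The whole step is drawn as `C=[C:8]1[O:4][C:2](=O)[C@@:3]1(C)c1ccncc1>>C=[C:8]=[C:3](C)c1ccncc1.O=[C:2]=[O:4]`. As drawn, from left to right, this step is a loss of carbon dioxide from a 4-alkylidene beta-lactone to an allene.

What links these atoms? They stand in one four-membered ring with O4, which bridges C8 and C2, while C3 is bonded to both C2 and C8. C3 has four different substituents and is the stereocentre of the reactant.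

Which bonds change? Two ring bonds break: C3-C2 and O4-C8, which lie opposite each other in the ring. C3-C8, drawn single in the reactant, rises to a double bond. C2-O4, also drawn single, rises to a double bond.

What is new in the products? The ring has gone, and two molecules stand in its place. In the allene `C=[C:8]=[C:3](C)c1ccncc1`, C8 bears two double bonds, one to its methylene end and one to C3, and C3 bears that double bond along with its methyl group and pyridine ring. In `O=[C:2]=[O:4]`, C2 bears two double bonds to oxygen, one of them to O4.

Both barriers count from the reactant at its lowest located minimum, at B3LYP-D3(BJ)/def2-SVP, with geometries and harmonic frequencies of that level, as an ideal gas at 298.15 K and 1 atm; in this class one molecule passes through the saddle point. The Gibbs free energy of activation is the electronic barrier plus the changes in zero-point energy and thermal enthalpy, plus the entropy term, which is minus the temperature times the change in entropy. -3.3 kcal/mol: that is the correction of this step, whose barrier is 46.2 kcal/mol in electronic energy and 42.9 kcal/mol in free energy. -0.8 kcal/mol is the entropy term by itself: translation and nearly all rotation of the single molecule carry through to the saddle point unchanged.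

Among 60 steps of this class the correction runs from -4.5 kcal/mol to -3.1 kcal/mol in four cases of five, with -3.9 kcal/mol as its median; the step told here lies inside that range. With 3.9 kcal/mol taken off, the electronic barrier met the barrier in free energy within 0.8 kcal/mol in at least four of five counted steps; the same serves for a further step of the class. On this step the rule predicts 42.3 kcal/mol, the calculation finds 42.9 kcal/mol, 0.6 kcal/mol away, inside the margin.

How often such an estimate holds was counted on some computed cases of the class; for further cases it may hold less often.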